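How do `C/[CH:1]=[O+:7]/[O-:5]` and `CO/[CH:3]=[CH:8]/[N+](=O)[O-]` join up, and what barrier comes with each way of joining?

Let us begin with the bonds. Two new bonds form between the two molecules, one from C1 and one from O5, and they end on C3 and C8. In the same step C1-O7 drops to a single bond and C3-C8 drops to a single bond. C3 carries the methoxy group, and C8 carries the nitro group. That leaves two ways round. In one, C1-C3 and O5-C8 form, and the nitro-bearing carbon ends up bonded to oxygen: `C/[CH:1]=[O+:7]/[O-:5].CO/[CH:3]=[CH:8]/[N+](=O)[O-]>>CO[C@@H:3]1[C@H:1](C)[O:7][O:5][C@H:8]1[N+](=O)[O-]`. In the other, C1-C8 and O5-C3 form, and the nitro-bearing carbon ends up bonded to carbon: `C/[CH:1]=[O+:7]/[O-:5].CO/[CH:3]=[CH:8]/[N+](=O)[O-]>>CO[C@@H:3]1[O:5][O:7][C@@H:1](C)[C@H:8]1[N+](=O)[O-]`. Each way round has an endo and an exo transition state, which gives four paths, each with its own product. The exo nitro-bearing carbon at oxygen path leads to `CO[C@@H]1[C@H](C)OO[C@H]1[N+](=O)[O-]`, the endo nitro-bearing carbon at carbon path to `CO[C@@H]1OO[C@@H](C)[C@H]1[N+](=O)[O-]`, the endo nitro-bearing carbon at oxygen path to `CO[C@H]1[C@H]([N+](=O)[O-])OO[C@@H]1C`, and the exo nitro-bearing carbon at carbon path to `CO[C@@H]1OO[C@H](C)[C@H]1[N+](=O)[O-]`. Every one of these products has a five-membered ring with two neighbouring oxygens.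

One convention comes in here: the bond orders are of Wiberg's kind, in the IAO basis, at B3LYP-D3(BJ)/def2-SVP. Two questions are open. How far have the forming bonds come at each transition state, and what barrier does each path have?

Begin with the exo shape of the way round that joins C1 to C3. There C1-C3 has made 35% of its change in bond order at the transition state of the exo nitro-bearing carbon at oxygen path, and O5-C8 has made 25% of its change in bond order. For the pair of bonds, the two forming bonds have made 30% of their change in bond order on average.

Turn then to the endo shape of the way round that joins C1 to C8. Here C1-C8 has made 16% of its change in bond order at the transition state of the endo nitro-bearing carbon at carbon path, and O5-C3 has made 19% of its change in bond order. O5-C3 and C1-C8 are about equally far along at the transition state of the endo nitro-bearing carbon at carbon path, and the two forming bonds have made 18% of their change in bond order on average at the transition state of the endo nitro-bearing carbon at carbon path.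

The way round that joins C1 to C3 has an endo shape too, and there C1-C3 has made 33% of its change in bond order at the transition state of the endo nitro-bearing carbon at oxygen path, and O5-C8 has made 24% of its change in bond order. For that pair, the two forming bonds have made 28% of their change in bond order on average.

The exo shape of the way round that joins C1 to C8 remains. There C1-C8 has made 17% of its change in bond order at the transition state of the exo nitro-bearing carbon at carbon path, and O5-C3 has made 17% of its change in bond order. At the transition state of the exo nitro-bearing carbon at carbon path, O5-C3 and C1-C8 are about equally far along, and the two forming bonds have made 17% of their change in bond order on average at the transition state of the exo nitro-bearing carbon at carbon path.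

What barrier does each path have? Barriers are counted from the separated molecules; unless something else is named they are given in electronic energy, in the gas phase, at ωB97M-V/def2-TZVP//B3LYP-D3(BJ)/def2-SVP. The calculation sets the four side by side, in rising order of the barrier in electronic energy above the separated molecules at ωB97M-V/def2-TZVP//B3LYP-D3(BJ)/def2-SVP in the gas phase: the endo nitro-bearing carbon at carbon path, -9.8 kcal/mol, and the exo nitro-bearing carbon at carbon path, -9.8 kcal/mol, about the same; the exo nitro-bearing carbon at oxygen path, 0.6 kcal/mol; the endo nitro-bearing carbon at oxygen path, 2.3 kcal/mol. Within the way round that joins C1 to C8, the barrier in electronic energy above the separated molecules at ωB97M-V/def2-TZVP//B3LYP-D3(BJ)/def2-SVP in the gas phase of the exo nitro-bearing carbon at carbon path and that of the endo nitro-bearing carbon at carbon path lie 0.0 kcal/mol apart, which counts as about the same. For that pair, the exo nitro-bearing carbon at carbon path and the endo nitro-bearing carbon at carbon path lie too close to name a winner. Across the two ways round, the barrier in electronic energy above the separated molecules at ωB97M-V/def2-TZVP//B3LYP-D3(BJ)/def2-SVP in the gas phase of the exo nitro-bearing carbon at oxygen path lies 10.4 kcal/mol above that of the exo nitro-bearing carbon at carbon path. The barrier in electronic energy above the separated molecules at ωB97M-V/def2-TZVP//B3LYP-D3(BJ)/def2-SVP in the gas phase of the exo nitro-bearing carbon at carbon path lies 12.1 kcal/mol below that of the endo nitro-bearing carbon at oxygen path.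

How evenly do the two forming bonds come along in each path? In rising order of the synchronicity at the transition state: the exo nitro-bearing carbon at oxygen path, 0.83, and the endo nitro-bearing carbon at oxygen path, 0.85, about the same; the endo nitro-bearing carbon at carbon path, 0.94, and the exo nitro-bearing carbon at carbon path, 0.98, about the same. And where on the path do the transition states stand? The transition state is early in all four paths.

Each product also has its reaction energy, in rising order of the reaction energy in electronic energy between the separate, relaxed molecules of the two sides at ωB97M-V/def2-TZVP//B3LYP-D3(BJ)/def2-SVP in the gas phase: the exo nitro-bearing carbon at carbon path, -68.5 kcal/mol; the endo nitro-bearing carbon at carbon path, -67.3 kcal/mol; the endo nitro-bearing carbon at oxygen path, -63.2 kcal/mol; the exo nitro-bearing carbon at oxygen path, -60.5 kcal/mol. Does the reaction energy go along with the barrier here?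

Among the four paths, in four of the five pairs that differ in both, the lower barrier in electronic energy above the separated molecules at ωB97M-V/def2-TZVP//B3LYP-D3(BJ)/def2-SVP in the gas phase goes with the lower reaction energy between the separate, relaxed molecules of the two sides, in the other one with the higher.

And the share of their change in bond order that the two forming bonds have made at the transition state, does it go along with the barrier?

Among the four paths, in every pair that differs in both, the lower barrier in electronic energy above the separated molecules at ωB97M-V/def2-TZVP//B3LYP-D3(BJ)/def2-SVP in the gas phase goes with the smaller mean share of their change in bond order that the two forming bonds have made at the transition state; in one further pair the barrier differs though that share does not.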